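The ethyl member: `CC[C:7](CC)=[CH:2][CH2:4][N:6]=[N+:1]=[N-:3]>>CC[C:7](CC)([CH:2]=[CH2:4])[N:3]=[N+:1]=[N-:6]`
The cyano member: `N#C[C:7](C#N)=[CH:2][CH2:4][N:6]=[N+:1]=[N-:3]>>N#C[C:7](C#N)([CH:2]=[CH2:4])[N:3]=[N+:1]=[N-:6]`
Each of the two reactions drawn here, read from left to right, is a [3,3]-sigmatropic shift of an allylic azide (Winstein rearrangement).

Same in both the ethyl member and the cyano member: the reacting skeleton. C4, C2 and C7 make up the allyl unit. C4 is a methylene end joined to the azide through N6, C2 carries one hydrogen, and C7 is the other alkene carbon, double-bonded to C2 in the reactant. The azide chain runs N6, N1, N3, with N1 in the middle and N3 at the free end. In both reactions N3-C7 forms and N6-C4 breaks. C2-C7 drops to a single bond and C4-C2 rises to a double bond. The azide is drawn with the same bond pattern on both sides, but its two ends swap jobs: N3 is now the atom attached to carbon and N6 is the free end.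

What differs is the pair of groups on C7: two ethyl groups in the ethyl member, two cyano groups in the cyano member. They sit directly on the atom that takes the new bond to N3. In each product, C7 holds the azide through N3, a vinyl group made of C2 and C4, and its two ethyl or cyano groups.

Two barriers that lie 1.0 kcal/mol or less apart count as too close to call; both members' barriers are counted from the reactant at its lowest located minimum; each structure is the one optimised at B3LYP-D3(BJ)/def2-SVP, whatever the level of its energy; the kind of energy and the medium stay the same throughout: electronic energy, in the gas phase.

The ethyl member's barrier stands at 25.4 kcal/mol and the cyano member's at 36.3 kcal/mol at M06-2X/def2-TZVP: the ethyl member has the lower barrier, by 10.9 kcal/mol.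

At ωB97M-V/def2-TZVP one finds a barrier of 25.0 kcal/mol for the ethyl member and of 35.2 kcal/mol for the cyano member; between the two lies a gap of 10.2 kcal/mol, the ethyl member being the lower.

The barriers move by -0.4 kcal/mol for the ethyl member and by -1.1 kcal/mol for the cyano member between M06-2X/def2-TZVP and ωB97M-V/def2-TZVP; taken as the cyano member's barrier less the ethyl member's, the gap is +10.9 kcal/mol at M06-2X/def2-TZVP and +10.2 kcal/mol at ωB97M-V/def2-TZVP, a move of 0.7 kcal/mol.

Taking the counted pairs of the class together, 107 pairs of 83 reactions, by size, the median move is 0.9 kcal/mol for a barrier and 0.3 kcal/mol for a gap, and eight gaps of ten move by 0.4 kcal/mol or less; counted over the 89 pairs whose gap is called at M06-2X/def2-TZVP: the same order at ωB97M-V/def2-TZVP in 89, the other order in none, too close to call in none; this pair is one of those counted.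

When a further pair of the class is taken up, the estimate of the gap at ωB97M-V/def2-TZVP is the gap at M06-2X/def2-TZVP, to within 0.4 kcal/mol in eight cases of ten; a barrier by itself moves by 0.9 kcal/mol in the median, at least twice as far as a gap (0.3 kcal/mol); these numbers are on the change of level alone, not on how true either level is.

This pair's gap moves by 0.7 kcal/mol, beyond the allowance of 0.4 kcal/mol; the order of the two holds, with the ethyl member the lower at M06-2X/def2-TZVP as at ωB97M-V/def2-TZVP.

How often such an estimate holds was counted on some computed cases of the class; for further cases it may hold less often.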